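`Br[C:5]([CH:4]=[CH2:8])=[CH2:2].c1ccc(CC[CH:9]=[O:6])cc1`

We start from the ring of six atoms in which the bonds change: C2, C5, C4, C8, O6 and C9, all read off the reaction as drawn for the benzyl member, `Br[C:5]([CH:4]=[CH2:8])=[CH2:2].c1ccc(CC[CH:9]=[O:6])cc1>>Br[C:5]1=[CH:4][CH2:8][O:6][C@H:9](CCc2ccccc2)[CH2:2]1`. The diene `[CH2:8]=[CH:4][C:5](=[CH2:2])Br` brings C2, C5, C4 and C8, with the bromine on C5, and the aldehyde brings C9 and O6. C2-C9 forms and C8-O6 forms, and these two new bonds close the ring. C2-C5 drops to a single bond, C4-C8 drops to a single bond, C9-O6 drops to a single bond, and C5-C4 rises to a double bond.

Now the one change. The benzyl member uses the aldehyde `[O:6]=[CH:9]CCc1ccccc1`, and the 4-chlorophenyl member uses `[O:6]=[CH:9]Cc1ccc(Cl)cc1`. In both, C9 carries a methylene carbon outside the ring, and that methylene carbon carries the varied group: benzyl in one member, 4-chlorophenyl in the other. The change sits two bonds from C9, an atom that takes on a new bond, and on no atom of the ring. Does the barrier respond to a change at that distance? And if it does, what do we find at the two transition states?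

We need energies now, and unless something else is named, barriers are counted from the separated molecules and given in electronic energy, in the gas phase, at ωB97M-V/def2-TZVP//B3LYP-D3(BJ)/def2-SVP. The members are compared by their exo transition states, and the endo ones are left out. From the benzyl member to the 4-chlorophenyl member the barrier in electronic energy above the separated molecules at ωB97M-V/def2-TZVP//B3LYP-D3(BJ)/def2-SVP in the gas phase goes down by 3.8 kcal/mol, from 26.9 kcal/mol to 23.1 kcal/mol.

Let us put the two transition states side by side on the board. For this comparison, the bond orders are of Wiberg's kind, in the IAO basis and the charges are IAO charges, at B3LYP-D3(BJ)/def2-SVP. Where on the path does each saddle point stand? The transition state is central in both members.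

The varied group hangs off C9. We ask about C2-C9, then C8-O6, then the charges on the four atoms at their ends. The two members are about the same in the mean share of their change in bond order that the two forming bonds have made, the charge on C2, the charge on C8, the charge on C9 and the charge on O6, all at the transition state.

What remains is how evenly the two new bonds change. The benzyl member shows a synchronicity of 0.88 at the transition state of the benzyl member, and the 4-chlorophenyl member shows a synchronicity of 0.83 at the transition state of the 4-chlorophenyl member.

Where does the step end? The reaction energy in electronic energy between the separate, relaxed molecules of the two sides at ωB97M-V/def2-TZVP//B3LYP-D3(BJ)/def2-SVP in the gas phase for the benzyl member, -30.0 kcal/mol, and that for the 4-chlorophenyl member, -30.2 kcal/mol, are about the same.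

We close with a second look at the barrier of each member: the barrier in electronic energy above the separated molecules at B3LYP-D3(BJ)/def2-SVP in the gas phase for the benzyl member, 21.2 kcal/mol, is higher than that for the 4-chlorophenyl member, 17.1 kcal/mol.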